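`C=CC[N:2]=[N+:3]=[N-:6].COC(=O)C[C:8]#[CH:9]>>C=CC[n:2]1[n:3][n:6][c:8](CC(=O)OC)[cH:9]1`

`COC[N:2]=[N+:3]=[N-:6].COC(=O)C[C:8]#[CH:9]>>COC[n:2]1[n:3][n:6][c:8](CC(=O)OC)[cH:9]1`

As drawn, from left to right, either reaction is a 1,3-dipolar cycloaddition of an azide to an alkyne.

What stays the same in the allyl member and the methoxymethyl member is the alkyne partner and the azide unit that meets it. The alkyne partner is the methyl ester of a terminal alkyne: its triple bond joins C8, which carries a methylene linked to the ester carbonyl, to C9, which carries a hydrogen. The azide unit is a chain of three nitrogens, N2, N3 and N6, with N3 formally positive and N6 formally negative. In both reactions two bonds form, N2-C9 and N6-C8, and no bond is drawn as breaking. The one change sits on N2, an atom that gains a bond in the reaction. The allyl member carries there a three-carbon chain, joined through its methylene and ending in a carbon-carbon double bond; the methoxymethyl member carries a methylene bearing a methoxy oxygen. Each product is a five-membered ring of N2, N3, N6, C8 and C9, with the varied group on N2, the ester chain on C8 and a hydrogen on C9. C9 and N2 are neighbours in that ring. The double bond of the allyl chain stands unchanged in its product.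

No lower barrier is named where the two lie within 1.0 kcal/mol; every barrier below is an electronic energy in the gas phase; for either member a barrier is the height above the separated molecules; each structure is the one optimised at B3LYP-D3(BJ)/def2-SVP, whatever the level of its energy.

For the allyl member the barrier at B3LYP/def2-SVP is 19.7 kcal/mol, for the methoxymethyl member it is 19.0 kcal/mol; with 0.7 kcal/mol between the two, the barriers are too close to call.

The allyl member's barrier stands at 13.5 kcal/mol and the methoxymethyl member's at 11.8 kcal/mol at B3LYP-D3(BJ)/def2-SVP: the two lie 1.7 kcal/mol apart, and the methoxymethyl member has the lower barrier.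

The allyl member's barrier moves by -6.2 kcal/mol from B3LYP/def2-SVP to B3LYP-D3(BJ)/def2-SVP, the methoxymethyl member's by -7.2 kcal/mol; the gap, the methoxymethyl member's barrier less the allyl member's, goes from -0.7 kcal/mol to -1.7 kcal/mol: a move of 1.0 kcal/mol.

Across 420 counted pairs of 327 reactions in this class, by size, the median move is 6.4 kcal/mol for a barrier and 0.6 kcal/mol for a gap, and eight gaps of ten move by 1.4 kcal/mol or less; where the gap is called at B3LYP/def2-SVP, in 213 pairs, the order holds at B3LYP-D3(BJ)/def2-SVP in 163, turns in 7 and is too close to call in 43; this pair is one of those counted.

Should a further pair of this class come up, the gap at B3LYP-D3(BJ)/def2-SVP is estimated as the gap at B3LYP/def2-SVP, plus or minus 1.4 kcal/mol in eight cases of ten; against a gap's 0.6 kcal/mol, a barrier's own median move is 6.4 kcal/mol: twice as much or more; the 1.4 kcal/mol comes from the spread of the gaps' moves and says nothing of the error of either level.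

Worked on this pair: a move of 1.0 kcal/mol, within the allowance of 1.4 kcal/mol; the order of the two is too close to call at B3LYP/def2-SVP and called at B3LYP-D3(BJ)/def2-SVP, with the methoxymethyl member the lower.

How often such an estimate holds was counted on some computed cases of the class; for further cases it may hold less often.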